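`CC(=O)c1ccc([C@@H:9]([CH3:5])[O:2][CH:7]=[O:3])cc1>>CC(=O)c1ccc([CH:9]=[CH2:5])cc1.[O:2]=[CH:7][OH:3]`

`CC(C)C[C@H:9]([CH3:5])[O:2][CH:7]=[O:3]>>CC(C)C[CH:9]=[CH2:5].[O:2]=[CH:7][OH:3]`

Read from left to right, both reactions drawn here are of one class: each is an ester pyrolysis (syn elimination of an acid from a carboxylic or carbonic ester).

What stays the same in both reactions is the formate ester unit and the carbon skeleton around it: C7 bears O3 as its carbonyl oxygen and O2 as its ester oxygen, O2 is bonded to C9, and C9 carries the methyl carbon C5, one of whose hydrogens is H5. H5-O3 forms, and H5-C5 and C9-O2 break. In the same step, C5-C9 rises to a double bond, O2-C7 rises to a double bond and C7-O3 drops to a single bond. The atoms H5, C5, C9, O2, C7 and O3 make up a ring of six atoms at the transition state. The one group that is changed stands directly on C9, an atom of that ring. In the 4-acetylphenyl member, C9 is bonded to a benzene ring, and the acetyl group sits para to C9 on that ring, away from the reacting atoms. In the isobutyl member, C9 is bonded to a methylene carbon, which leads to a carbon bearing two methyl groups. The products are the alkene `C=Cc1ccc(C(C)=O)cc1` for the 4-acetylphenyl member, the alkene `C=CCC(C)C` for the isobutyl member, and formic acid, `O=CO`, for each.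

Every barrier below is an electronic energy at B3LYP-D3(BJ)/def2-SVP; one set of geometries, from the gas phase, serves both media; the zero of both barriers is the reactant at its lowest located minimum; at 1.0 kcal/mol or less a gap counts as too close to call. In the gas phase one finds a barrier of 43.8 kcal/mol for the 4-acetylphenyl member and of 46.6 kcal/mol for the isobutyl member; between the two lies a gap of 2.8 kcal/mol, the 4-acetylphenyl member being the lower. In a conductor-like polarizable continuum model of acetonitrile the calculation gives 42.4 kcal/mol for the 4-acetylphenyl member and 45.5 kcal/mol for the isobutyl member; the 4-acetylphenyl member's is the lower by 3.1 kcal/mol. The 4-acetylphenyl member's barrier moves by -1.4 kcal/mol from the gas phase to the conductor-like model of acetonitrile, the isobutyl member's by -1.1 kcal/mol; the gap, the isobutyl member's barrier less the 4-acetylphenyl member's, goes from +2.8 kcal/mol to +3.1 kcal/mol: a move of 0.3 kcal/mol. Among 195 counted pairs that 216 reactions of the class form, the same change of medium moves a barrier by 0.6 kcal/mol in the median and a pair's gap by 0.6 kcal/mol, sizes without sign; eight of ten gaps move by 1.4 kcal/mol or less; where the gap is called in the gas phase, in 136 pairs, the order holds in the conductor-like model of acetonitrile in 129, turns in none and is too close to call in 7; this pair is among those counted. Where a further pair of the class comes in, the gap in the conductor-like model of acetonitrile is usually found within 1.4 kcal/mol of the gap in the gas phase; a barrier's own median move, 0.6 kcal/mol, does not exceed a gap's 0.6 kcal/mol; what is counted is what the change of medium does to a pair's gap, not the error of the continuum model. Here the gap moves by 0.3 kcal/mol, which is within the allowance of 1.4 kcal/mol; and the order stands: the lower barrier is the 4-acetylphenyl member's in the gas phase and in the conductor-like model of acetonitrile.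

How often such an estimate holds was counted on some computed cases of the class; for further cases it may hold less often.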